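`C=C[C:7]#[N+:2][O-:3].C[C:4](C)=[N:5]CC#N>>C=C[C:7]1=[N:2][O:3][C:4](C)(C)[N:5]1CC#N`

`C[C:7]#[N+:2][O-:3].C[C:4](C)=[N:5]CC#N>>C[C:7]1=[N:2][O:3][C:4](C)(C)[N:5]1CC#N`

Taken from left to right as drawn, each of the two reactions is a 1,3-dipolar cycloaddition of a nitrile oxide to an imine.

The vinyl member carries a vinyl group on C7, and the methyl member carries a methyl group there; that is the single change between the two structures. On the left-hand side of each reaction stand two separate molecules. One is the nitrile oxide, a chain of C7, N2 and O3 with a triple bond C7-N2, a formal positive charge on N2 and a formal negative charge on O3. The other is the imine, common to both members, with a double bond N5-C4; C4 bears two methyl groups and N5 bears a cyanomethyl group. On the right-hand side of each reaction stands one neutral molecule with a ring of five atoms: C7, N2, O3, C4 and N5. The new bond C7-N5 joins the carbon of the nitrile oxide to the nitrogen of the imine, and the new bond O3-C4 joins the oxygen of the nitrile oxide to the carbon of the imine. No bond is gone altogether: C7-N2 drops to a double bond, and N5-C4 drops to a single bond. The formal charges on N2 and O3 are gone. The vinyl group of the one member and the methyl group of the other sit directly on C7, an atom whose bonds change, on both sides of the reaction; on the right-hand side, C7 is the ring carbon between N2 and N5.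

Gas phase and electronic energy are common to the four reaction energies; reactants and products keep the structures optimised at B3LYP-D3(BJ)/def2-SVP, at whichever level their energy is computed; lower means further towards the negative; at 1.0 kcal/mol or less apart, two reaction energies are too close to call; for both members the reaction energy is taken between the separate, relaxed molecules of the two sides, right-hand side less left-hand side.

At M06-2X/def2-TZVP the reaction energy of the vinyl member is -40.8 kcal/mol and that of the methyl member -42.5 kcal/mol; the difference comes to 1.7 kcal/mol, and the lower value belongs to the methyl member.

The reaction energies at ωB97M-V/def2-TZVP are -44.1 kcal/mol (the vinyl member) and -45.7 kcal/mol (the methyl member): a difference of 1.6 kcal/mol, and the methyl member lies lower.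

The methyl member's reaction energy less the vinyl member's equals the energy of an exchange on paper, in which the methyl member's reaction runs forwards and the vinyl member's backwards.

Putting ωB97M-V/def2-TZVP in place of M06-2X/def2-TZVP shifts the vinyl member's reaction energy by -3.3 kcal/mol and the methyl member's by -3.2 kcal/mol; with its sign, the difference is -1.7 kcal/mol before and -1.6 kcal/mol after the change, 0.1 kcal/mol apart.

For 81 counted pairs from 67 reactions of the class, this change of level shifts a reaction energy by 2.7 kcal/mol and the difference within a pair by 0.9 kcal/mol, median sizes; in eight pairs out of ten the difference changes by at most 1.3 kcal/mol; 66 pairs can be ranked at M06-2X/def2-TZVP, and at ωB97M-V/def2-TZVP the ranking is unchanged in 59, reversed in none and lost, as too close, in 7; the pairs counted for the class include this pair.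

If a pair is a new one of this class, take the difference at ωB97M-V/def2-TZVP to be its value at M06-2X/def2-TZVP: within 1.3 kcal/mol of that value eight times out of ten; in 59 of the 66 ranked pairs the lower member stays the same; one reaction energy alone shifts by 2.7 kcal/mol in the median, at least double the 0.9 kcal/mol of a difference; the 1.3 kcal/mol reflects how the differences scatter, not how accurate either level is.

This pair's own difference changes by 0.1 kcal/mol between the two settings, within the rule's 1.3 kcal/mol; at M06-2X/def2-TZVP as at ωB97M-V/def2-TZVP, the lower reaction energy belongs to the methyl member.

How often such an estimate holds was counted on some computed cases of the class; for further cases it may hold less often.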